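Look at the reacting atoms in this drawing and note what each one carries: `C[C:3]#[N+:9][S-:1].COC(=O)O[CH:5]=[C:6](C)C>>COC(=O)O[C@@H:5]1[S:1][N:9]=[C:3](C)[C:6]1(C)C`. As drawn, from left to right, this step is a 1,3-dipolar cycloaddition of a nitrile sulfide to an alkene.

What do you find on the nitrile sulfide? It is a chain of three reacting atoms: C3 carries a methyl group and a triple bond to N9, N9 bears the formal positive charge, and S1, at the other end of the chain, bears the formal negative charge. And on the alkene? C5 and C6 share the double bond; C5 carries one hydrogen and the oxygen of a methyl carbonate group, while C6 carries two methyl groups.

Which atoms are newly joined on the product side? You can read off two new bonds, C3-C6 and S1-C5. What is gone? C6-C5 drops to a single bond, the triple bond C3-N9 appears as a double bond, and both formal charges are absent. The product is one neutral molecule built on a five-membered ring of S1, N9, C3, C6 and C5. In that ring, C5 is a stereocentre with four different neighbours: S1, C6, the carbonate oxygen and hydrogen. C6 has four carbon neighbours: C3, C5 and the two methyl carbons.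

The geometries come from B3LYP-D3(BJ)/def2-SVP and stay the same at both levels; reaction energies are differences between the separate, relaxed molecules of the two sides; electronic energies in the gas phase are used throughout. This step's reaction energy reads -41.2 kcal/mol at B3LYP-D3(BJ)/def2-SVP and -38.5 kcal/mol at B3LYP-D3(BJ)/def2-TZVP; that is a shift of +2.7 kcal/mol. Over 792 counted steps of this class, the median shift is +3.6 kcal/mol, with eight of ten between +2.7 kcal/mol and +4.7 kcal/mol; among those counted, this step lies at the lower end of that span. As to a further step of the class, its reaction energy at B3LYP-D3(BJ)/def2-SVP plus 3.6 kcal/mol stands for the one at B3LYP-D3(BJ)/def2-TZVP, allowing 1.1 kcal/mol, that span's farthest reach from its median; the margin is on the shift between the two levels alone, not on how accurate either level is. This step by the rule: -41.2 kcal/mol plus 3.6 kcal/mol comes to -37.6 kcal/mol; the value computed at B3LYP-D3(BJ)/def2-TZVP is -38.5 kcal/mol; the difference, 0.9 kcal/mol, is inside the margin. On the same geometries the more reliable ωB97M-V/def2-TZVP gives this step a reaction energy of -50.2 kcal/mol.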